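A: In `C[N@+:6](c1ccc([N+](=O)[O-])cc1)([CH2:7][C:9]#[CH:4])[O-:2]>>C[N:6](c1ccc([N+](=O)[O-])cc1)[O:2][CH:4]=[C:9]=[CH2:7]` the bonds to account for are C4-O2, which forms, and C7-N6, which breaks.

B: As drawn, from left to right, this step is a [2,3] shift of propargylamine N-oxides to O-allenyl hydroxylamines.

B: What stands on the reacting atoms?

A: N6 carries a formal positive charge and holds four groups: a methyl group, a phenyl ring with a nitro group opposite N6, the oxygen O2 with its formal negative charge, and the methylene carbon C7. C7 is joined to C9, and C9 is triple-bonded to C4, which bears one hydrogen. On the right, N6 is neutral and keeps O2, while O2 has gained C4. C9-C7 gains double-bond character, and C4-C9 is drawn double there.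

B: So O2 reaches C4 through a chain that runs over N6, C7 and C9. At the saddle point, has the new bond begun to form while the old one stretches, and how far has each gone?

A: The reactant has C7-N6 measuring 1.54 Å at the reactant end of the path, and the saddle point shows C4-O2 at 2.73 Å and C7-N6 at 2.04 Å at the transition state. The product has C4-O2 measuring 1.39 Å at the product end of the path.

B: And in terms of bond order?

A: Bond orders are Wiberg bond orders in the IAO basis and charges are IAO charges, at B3LYP-D3(BJ)/def2-SVP. The saddle point has C4-O2 with a bond order of 0.10 at the transition state and C7-N6 with a bond order of 0.44. Put as progress, C4-O2 stands at 10% of its change in bond order, and C7-N6 stands at 50% of its change in bond order. At the transition state, C7-N6 is further along than C4-O2.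

B: What about the carbon chain at that point?

A: It has C9-C7 with a bond order of 1.27 at the transition state and C4-C9 with a bond order of 2.68.

B: Where on the path does that place the saddle point?

A: The two forming and breaking bonds have made 30% of their change in bond order on average, and this is an early transition state.

B: Where does the electron density go as the carbon-nitrogen bond stretches?

A: Look at O2 and C7, on either side of N6. For the oxygen, the pair is -0.68 e on O2 at the reactant end of the path and -0.50 e on O2 at the transition state. For the methylene carbon, the pair is -0.16 e on C7 at the reactant end of the path and -0.27 e on C7 at the transition state.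

B: How high is the climb, and how much does it depend on the functional?

A: What follows is free energy (harmonic, 1 atm) at ωB97M-V/def2-TZVP on geometries from B3LYP-D3(BJ)/def2-SVP in the gas phase, with each barrier counted from the minimum at the reactant end of the path, wherever nothing else is named. One set of structures, the saddle point and the minima on both sides as optimised at B3LYP-D3(BJ)/def2-SVP, gives a barrier in free energy (harmonic, 1 atm) above the minimum at the reactant end of the path in the gas phase of 8.0 kcal/mol at B3LYP-D3(BJ)/def2-SVP, 8.7 kcal/mol at B3LYP-D3(BJ)/6-31G(d), 12.4 kcal/mol at PBE0-D3(BJ)/def2-TZVP, 16.1 kcal/mol at ωB97X-D/def2-TZVP and 18.1 kcal/mol at ωB97M-V/def2-TZVP.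

B: What happens once a polarizable continuum surrounds the molecule?

A: Going from the gas phase to a conductor-like polarizable continuum model of acetonitrile at B3LYP-D3(BJ)/def2-SVP, in electronic energy, raises the barrier, counted from the reactant at its lowest located minimum, by 1.3 kcal/mol.

B: And where does the step end?

A: The step closes with a -23.0 kcal/mol reaction energy at ωB97M-V/def2-TZVP//B3LYP-D3(BJ)/def2-SVP in the gas phase, in free energy (harmonic, 1 atm), between the minima at the two ends of the path.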